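Question: what changes, atom by atom, in the step `COc1ccccc1[C:4](=[O:1])[Si:3](C)(C)C>>COc1ccccc1[C:4][O:1][Si:3](C)(C)C`, and how high is its barrier?

Answer: in the reactant, the carbonyl carbon C4 has three partners: the doubly bonded O1, the silicon atom Si3 and a benzene ring. That ring carries a methoxy group on the carbon next to the one bonded to C4. Si3 bears three methyl groups besides C4, and O1 has C4 as its sole partner. Neither structure as drawn carries a formal charge. As drawn, from left to right, this step is a 1,2-shift of silicon from carbon to oxygen in an acylsilane. The Si3-O1 bond forms and the Si3-C4 bond breaks. C4-O1 drops to a single bond. In the product, O1 stands between C4 and Si3, joined to each by a single bond, and O1 is the fourth partner of Si3. C4 has two partners, O1 and the ring carbon, and it carries no hydrogen. The product is a carbene, with C4 as the carbene carbon.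

The geometries are those optimised in the gas phase, and a solvent model enters by single-point energies on them; the barriers told here are electronic energies, all at B3LYP-D3(BJ)/def2-SVP; barriers are heights above the reactant at its lowest located minimum. This step's barrier is 36.8 kcal/mol in the gas phase and 38.0 kcal/mol in a conductor-like polarizable continuum model of toluene, a shift of +1.2 kcal/mol with the change of medium. Looking at all 105 counted steps of this class, the same change of medium shifts the barrier by +0.5 kcal/mol in the median, and by +0.1 kcal/mol to +0.9 kcal/mol in eight of ten; this step, itself counted, lies above that span. If a further step of this class is in question, add 0.5 kcal/mol to the value in the gas phase, and the result estimates that step's barrier in the conductor-like model of toluene; that estimate has a margin of 0.4 kcal/mol (so far does the span reach from its median); the margin speaks of the shift alone and leaves open whether the continuum model is right; the margin of this class is larger than half of its median shift (0.4 kcal/mol against 0.5 kcal/mol): in eight of ten counted steps the barrier shifts the same way, by +0.1 kcal/mol at one end and +0.9 kcal/mol at the other. On the present step 36.8 kcal/mol plus 0.5 kcal/mol comes out at 37.3 kcal/mol, while the conductor-like model of toluene gives 38.0 kcal/mol; the gap, 0.7 kcal/mol, lies outside the margin; had nothing been added, 1.2 kcal/mol would lie between the two.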